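`FC(F)[C@@H:4]1[CH:3]=[CH:5][CH2:7]1>>FC(F)/[CH:4]=[CH:3]/[CH:5]=[CH2:7]`

`c1ccc(C[C@H:4]2[CH:3]=[CH:5][CH2:7]2)cc1>>c1ccc(C/[CH:4]=[CH:3]/[CH:5]=[CH2:7])cc1`

Each of the two reactions drawn here, read from left to right, is an electrocyclic ring opening of a cyclobutene.

What stays the same in both reactions is the ring: each reactant is a cyclobutene, a four-membered carbon ring with one double bond. Going round it, C4 is bonded to C3, C3 to C5, C5 to C7 and C7 back to C4; the double bond is C3-C5, C7 is a methylene carbon, and C4 carries one hydrogen and one substituent. One bond breaks, C4-C7, and the drawing shows no new bond forming. As drawn, C3-C5 drops to a single bond, while C4-C3 and C5-C7 each rise to a double bond.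

The one group that is changed is the substituent on C4. In the difluoromethyl member it is a difluoromethyl group, a carbon bearing two fluorine atoms and one hydrogen; in the benzyl member it is a benzyl group, a methylene carbon bearing a phenyl ring. In each member the group is joined by a single bond to C4, an atom of the breaking bond, and none of its own bonds changes as drawn. Each product is an open-chain diene with C7 as its terminal methylene end, and with the group on C4 drawn trans to C5 across C4-C3.

A barrier means, for both members, the height above the reactant at its lowest located minimum; both levels are asked on one set of geometries, optimised at B3LYP-D3(BJ)/def2-SVP; electronic energy and the gas phase hold for every barrier here; which barrier is the lower is said only for gaps over 1.0 kcal/mol.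

The difluoromethyl member comes to a barrier of 35.8 kcal/mol at B3LYP/def2-SVP, the benzyl member to one of 34.4 kcal/mol; the gap is 1.4 kcal/mol, and the lower barrier is the benzyl member's.

For the difluoromethyl member the barrier at B3LYP-D3(BJ)/def2-SVP is 35.7 kcal/mol, for the benzyl member it is 33.4 kcal/mol; the benzyl member's is the lower by 2.3 kcal/mol.

From B3LYP/def2-SVP to B3LYP-D3(BJ)/def2-SVP the difluoromethyl member's barrier moves by -0.1 kcal/mol and the benzyl member's by -1.0 kcal/mol; the gap, the benzyl member's barrier less the difluoromethyl member's, goes from -1.4 kcal/mol to -2.3 kcal/mol: a move of 0.9 kcal/mol.

With 177 pairs of 120 reactions of this class counted, a gap moves by 0.1 kcal/mol in the median where a barrier moves by 0.7 kcal/mol (sizes alone), and by 0.8 kcal/mol or less in eight pairs of ten; among the 113 pairs with a called gap at B3LYP/def2-SVP the order is the same at B3LYP-D3(BJ)/def2-SVP for 107, the other way round for none and too close to call for 6; this pair is among those counted.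

Turning to a further pair of the class, what the gap is at B3LYP/def2-SVP serves as the estimate at B3LYP-D3(BJ)/def2-SVP, and 0.8 kcal/mol is what eight of ten keep within; against a gap's 0.1 kcal/mol, a barrier's own median move is 0.7 kcal/mol: twice as much or more; the 0.8 kcal/mol comes from the spread of the gaps' moves and holds nothing of the error of either level.

This pair's gap moves by 0.9 kcal/mol, beyond the 0.8 kcal/mol that eight of ten keep; and the order stands: the lower barrier is the benzyl member's at B3LYP/def2-SVP and at B3LYP-D3(BJ)/def2-SVP.

How often such an estimate holds was counted on some computed cases of the class; for further cases it may hold less often.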